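`FC(F)(F)[C:9]#[N+:7][O-:6].N#CC/[N:4]=[CH:1]/c1ccccc1>>N#CC[N:4]1[C:9](C(F)(F)F)=[N:7][O:6][C@@H:1]1c1ccccc1`

`C[C:9]#[N+:7][O-:6].N#CC/[N:4]=[CH:1]/c1ccccc1>>C[C:9]1=[N:7][O:6][C@@H:1](c2ccccc2)[N:4]1CC#N`

Read from left to right, both reactions drawn here are of one class: each is a 1,3-dipolar cycloaddition of a nitrile oxide to an imine.

The imine stays the same in the trifluoromethyl member and the methyl member: its carbon C1 carries a phenyl ring and one hydrogen, and its nitrogen N4 carries a cyanomethyl group. The reacting unit of the second molecule stays the same as well: a nitrile oxide with the three atoms C9, N7 and O6 in a chain, C9 and N7 joined by a triple bond, a formal positive charge on N7 and a formal negative charge on O6. In both members two bonds form: C9-N4, between the nitrile oxide carbon and the imine nitrogen, and O6-C1, between the oxygen and the imine carbon. As drawn, no bond breaks outright. N4-C1 drops to a single bond, and C9-N7, triple in the nitrile oxide, is drawn as a double bond in the product. The one group that is changed is the substituent on C9: a trifluoromethyl group in the trifluoromethyl member, a methyl group in the methyl member. It sits directly on a reacting atom, C9, which is one end of the new bond C9-N4. Each product is a neutral ring of five atoms, C1, N4, C9, N7 and O6, with the cyanomethyl group on N4 and the phenyl ring on C1. In that ring C1 is a stereocentre, bonded to hydrogen, the phenyl ring, N4 and O6, and it is drawn with one configuration.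

Every barrier below is computed at B3LYP-D3(BJ)/def2-SVP in the gas phase; a barrier means, for both members, the height above the separated molecules; the geometries come from B3LYP-D3(BJ)/def2-SVP for both kinds of energy, the harmonic frequencies from the same level; at 1.0 kcal/mol or less a gap counts as too close to call; zero-point-corrected means that the zero-point energy of the harmonic vibrations is added to the electronic energy.

The barriers in electronic energy are 4.3 kcal/mol for the trifluoromethyl member and 5.4 kcal/mol for the methyl member, a gap of 1.1 kcal/mol with the trifluoromethyl member as the lower.

The trifluoromethyl member's barrier stands at 4.8 kcal/mol and the methyl member's at 6.3 kcal/mol in the zero-point-corrected energy; the trifluoromethyl member's is the lower by 1.5 kcal/mol.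

Going from electronic energy to the zero-point-corrected energy, the barrier of the trifluoromethyl member moves by +0.5 kcal/mol, that of the methyl member by +0.9 kcal/mol; the gap between the two, counted as the methyl member's barrier less the trifluoromethyl member's, changes from +1.1 kcal/mol to +1.5 kcal/mol, by 0.4 kcal/mol.

For the 70 pairs counted in this class, which 61 reactions make up, the sizes of the moves have these medians: 1.0 kcal/mol for a barrier, 0.4 kcal/mol for a gap; for eight of ten gaps the move is 0.7 kcal/mol or less; counted over the 59 pairs whose gap is called in electronic energy: the same order in the zero-point-corrected energy in 58, the other order in none, too close to call in 1; the count takes in this pair too.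

As for a further pair of this class, the gap in the zero-point-corrected energy is usually found within 0.7 kcal/mol of the gap in electronic energy; the barriers themselves move at least twice as far: 1.0 kcal/mol in the median against 0.4 kcal/mol; none of these numbers says how accurate the harmonic treatment is.

This pair's own move of the gap, 0.4 kcal/mol, lies within the 0.7 kcal/mol that covers eight cases of ten; the order of the two holds, with the trifluoromethyl member the lower in electronic energy as in the zero-point-corrected energy.

How often such an estimate holds was counted on some computed cases of the class; for further cases it may hold less often.

Outside that comparison, on the same geometries, the more reliable ωB97M-V/def2-TZVP gives electronic barriers of 10.7 kcal/mol for the trifluoromethyl member and 9.3 kcal/mol for the methyl member. By those values the methyl member has the lower barrier, the reverse of the order found above. With zero-point energy, by the same corrections as above, they become 11.2 kcal/mol for the trifluoromethyl member and 10.2 kcal/mol for the methyl member, so there the two barriers are too close to rank.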